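On the left of the reaction `CC(=O)OC[C:8](C)(C)[c:9]1[n:6][o:4][c:3](=O)[o:7]1>>CC(=O)OC[C:8](C)(C)[N:6]=[C:9]=[O:7].O=[C:3]=[O:4]`, the quaternary carbon C8 bears two methyl groups and a methylene group that carries an acetate ester, and its fourth bond runs to C9 of a dioxazolone ring. As drawn, from left to right, this step is a loss of carbon dioxide from a dioxazolone to an isocyanate (the Lossen type). The reactant `CC(=O)OC[C:8](C)(C)[c:9]1[n:6][o:4][c:3](=O)[o:7]1` is one neutral molecule, and its five-membered ring consists of one nitrogen, two carbons and two oxygens. C3 bears a carbonyl oxygen outside that ring. The product side holds two molecules, the isocyanate `CC(=O)OC[C:8](C)(C)[N:6]=[C:9]=[O:7]` and carbon dioxide `O=[C:3]=[O:4]`. The one new bond is C8-N6, and the bond C8-C9 is gone: the substituted carbon that stood on C9 in the reactant stands on N6 in the isocyanate. In the ring, N6-O4 and C3-O7 both break, and these two cuts divide the ring into two fragments. N6, C9 and O7 make up the isocyanate group, in which C9-O7 rises to a double bond. C3, O4 and the carbonyl oxygen make up carbon dioxide, in which O4-C3 rises to a double bond. Neither product contains a ring. Both reaction energies are differences between the separate, relaxed molecules of the two sides, product side less reactant side; throughout this class one molecule becomes two; energies, geometries and harmonic frequencies alike come from B3LYP-D3(BJ)/def2-SVP, gas phase. In electronic energy the reaction energy is -41.3 kcal/mol, with zero-point energy -44.0 kcal/mol: this step's correction comes to -2.7 kcal/mol. Every vibration keeps some energy even at absolute zero, its zero-point energy; two molecules made from one have fewer vibrations together than the one had. Over all 8,144 computed steps in which one molecule becomes two, whatever their class, none larger than 24 non-hydrogen atoms, the corrections centre on a median of -3.8 kcal/mol, with four in five between -5.0 kcal/mol and -2.4 kcal/mol; where no class is known, take 3.8 kcal/mol off the electronic reaction energy and keep a margin of 1.4 kcal/mol. -2.6 kcal/mol is the median correction of 256 counted steps of this one class; four in five of them lie from -2.8 kcal/mol to -2.5 kcal/mol; the step told here stands inside that range. Knowing the class sharpens the estimate: take 2.6 kcal/mol off the electronic reaction energy of a further step to reach the one with zero-point energy, margin 0.2 kcal/mol, that range's farthest reach from its median; such a margin covers the correction alone and says nothing of how accurate either reaction energy is. Here the rule by the count of molecules yields -45.1 kcal/mol and the calculation -44.0 kcal/mol: a gap of 1.1 kcal/mol, inside that rule's margin of 1.4 kcal/mol. With the class's median instead, -41.3 kcal/mol less 2.6 kcal/mol makes -43.9 kcal/mol, 0.1 kcal/mol away from the computed -44.0 kcal/mol, inside the class's margin of 0.2 kcal/mol; here the class's rule comes nearer.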